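`COC(=O)[N-:3][N+:5](C)=[CH2:1].C/[CH:6]=[CH:2]/C>>COC(=O)[N:3]1[N:5](C)[CH2:1][C@@H:6](C)[C@@H:2]1C`

`COC(=O)[N-:3][N+:5](C)=[CH2:1].C/[CH:2]=[CH:6]/C=O>>COC(=O)[N:3]1[N:5](C)[CH2:1][C@@H:6](C=O)[C@@H:2]1C`

Taken from left to right as drawn, each of the two reactions is a 1,3-dipolar cycloaddition of an azomethine imine to an alkene.

One group separates the two reactions: the substituent on C6 is methyl in the methyl member and formyl in the formyl member. On the left-hand side of each reaction, an azomethine imine stands beside an alkene. In the azomethine imine, C1 is a methylene end doubly bonded to N5, which carries a methyl group and the positive formal charge. N3, bonded to N5, carries the negative formal charge and the ester group. The alkene has its double bond between C6 and C2, and C2 bears a methyl group. The right-hand side is one neutral molecule built on a five-membered ring of three carbons and two nitrogens. It has two new bonds: C1-C6 forms and N3-C2 forms. C1-N5 drops to a single bond, and C6-C2 drops to a single bond. The formal charges on N3 and N5 are gone. The varied group sits on C6, itself an atom whose bonds change: on the left-hand side on a carbon of the double bond, on the right-hand side on the ring carbon bonded to C1 and C2.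

Right-hand side less left-hand side, taken between the separate, relaxed molecules of the two sides: that is either member's reaction energy; the level B3LYP-D3(BJ)/def2-SVP and electronic energy are common to the four reaction energies; structures are not part of the comparison: reactants and products are the gas-phase ones in both media; a difference of 1.0 kcal/mol or less is too close to call; above that, the lower reaction energy is the more negative or less positive one.

In the gas phase, -50.0 kcal/mol is computed as the reaction energy of the methyl member, -45.7 kcal/mol as that of the formyl member: the methyl member is lower in reaction energy by 4.3 kcal/mol.

For the reaction energy in a conductor-like polarizable continuum model of acetonitrile the calculation returns -46.7 kcal/mol for the methyl member and -40.7 kcal/mol for the formyl member, so that the methyl member lies 6.0 kcal/mol lower.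

The difference, the formyl member's reaction energy less the methyl member's, is itself a reaction energy: that of a formal exchange, the formyl member's reaction run forwards and the methyl member's run backwards.

Between the gas phase and the conductor-like model of acetonitrile the shifts in reaction energy are +3.3 kcal/mol for the methyl member, +5.0 kcal/mol for the formyl member; the difference reads +4.3 kcal/mol in the gas phase and +6.0 kcal/mol in the conductor-like model of acetonitrile and so changes by 1.7 kcal/mol.

In this class, where 288 pairs of 303 reactions are counted, one reaction energy shifts by 5.5 kcal/mol and a pair's difference by 0.8 kcal/mol (median sizes); in eight pairs out of ten the difference changes by 1.6 kcal/mol at most; ranking is possible in the gas phase for 200 pairs: in the conductor-like model of acetonitrile the ranking comes out the same in 165, opposite in 3, too close to call in 32; this pair is one of the pairs counted for the class.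

For a pair of the class that was not counted, the difference in the gas phase serves as the estimate in the conductor-like model of acetonitrile, to within 1.6 kcal/mol eight times out of ten; of the 200 ranked pairs the ranking survives in 165; single reaction energies are shifted at least twice as much, 5.5 kcal/mol against 0.8 kcal/mol in the median; agreement between the two settings is counted; the accuracy of the continuum model is a separate matter.

Carried over unchanged, this pair's difference would be off by 1.7 kcal/mol, outside the 1.6 kcal/mol allowed; and the methyl member keeps the lower reaction energy from the gas phase to the conductor-like model of acetonitrile.

How often such an estimate holds was counted on some computed cases of the class; for further cases it may hold less often.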